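I start with what is drawn. The reactant is `C[C:4](N)(N)[C@H:5](C)[OH:3]`. C4 carries a methyl group and two amino groups. Its neighbour C5 carries a methyl group, a hydrogen and the hydroxyl oxygen O3. H3 sits on O3.

The products are `C[CH:4](N)N` and `C[CH:5]=[O:3]`. I read off the changes. C4-C5 breaks. O3-H3 breaks. C4-H3 forms. C5-O3 rises to a double bond. The molecule splits into an aldehyde and a saturated carbon with two amino groups. The reacting atoms O3, H3, C4 and C5 close a ring of four atoms at the transition state.

What would one expect from the structures alone? The forecaster reasoned that a ring this tight should make the hydrogen transfer costly. It reasoned that the amino groups on C4 would not help with electron density gathering there, and that the new carbonyl group would be the only driving force. The forecaster thought the bond between the two substituted carbons should be weak, so the barrier was expected to be eased somewhat. The forecaster expected the carbon-carbon bond to stretch ahead of the hydrogen's arrival on C4, because the transfer should pay only once C4 has taken on carbanion character. The forecaster inferred that the saddle point should lie late, since the carbon-carbon bond would be largely gone there. It expected no hidden intermediate, only one stage with one transition state.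

Now I walk the path. I need conventions before any number. For the energies, the level is B3LYP-D3(BJ)/def2-SVP in the gas phase and the energies are given in electronic energy, unless something else is named; a barrier is counted from the minimum at the reactant end of the path. For the bonds, bond orders are Wiberg bond orders in the IAO basis and charges are IAO charges.

I look at the start of the stretch. Where does H3 stand, and how long is the carbon-carbon bond? In the calculation, 2% into the stretch of the path in which the bonds change, the electronic energy at B3LYP-D3(BJ)/def2-SVP in the gas phase stands at 28.1 kcal/mol above the minimum at the reactant end of the path; C4-H3 is 2.30 Å long (bond order 0.00), O3-H3 is 0.99 Å long (0.80), C4-C5 is 1.99 Å long (0.79).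

Next I want the top. Where is it? The transition state comes at 37% of the stretch of the path in which the bonds change. On the position of the saddle point: the blind forecast that the transition state would be late does not hold: judged by how far the bond changes have come, the transition state is central.

How high is it? The path's own summit gives a barrier in electronic energy above the minimum at the reactant end of the path at B3LYP-D3(BJ)/def2-SVP in the gas phase that comes to 91.7 kcal/mol. A single-point check on the same geometry returns a barrier in electronic energy above the minimum at the reactant end of the path at ωB97M-V/def2-TZVP//B3LYP-D3(BJ)/def2-SVP in the gas phase that comes to 96.1 kcal/mol. The blind forecast of 52.0 kcal/mol for the barrier in electronic energy above the minimum at the reactant end of the path at B3LYP-D3(BJ)/def2-SVP in the gas phase came out 39.7 kcal/mol too low.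

Now the sequence. I ask each bond where its midpoint lies. O3-H3 reaches half of its change at 32% of the stretch of the path in which the bonds change, and C4-C5 reaches half of its change at 33% of that stretch. Then the new bond: C4-H3 reaches half of its change at 46% of that stretch. At the saddle itself, C4-C5 is further along than C4-H3 at the transition state. As to which bond goes when, the blind forecast that C4-C5 would change before C4-H3 along the path has the numbers leaning in its favour: they put C4-C5 ahead, though not by enough on every measure for a firm call.

Is there a pause anywhere on the way? The forecast that the path would run in one stage holds: the path has a single stage.

I finish at the product end. I check whether H3 has settled on C4 and where the two fragments stand. Computed there, 95% into the stretch of the path in which the bonds change, the electronic energy at B3LYP-D3(BJ)/def2-SVP in the gas phase stands at 38.4 kcal/mol above the minimum at the reactant end of the path; C4-H3 is 1.08 Å long (bond order 0.79), O3-H3 is 2.07 Å long (0.00), C4-C5 is 2.56 Å long (0.03).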